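The question: what happens to the barrier of the reaction `Cl[C:5]([CH:2]=[CH2:1])=[CH2:4].Fc1c(F)c(F)c(C[CH:6]=[O:7])c(F)c1F>>Fc1c(F)c(F)c(C[C@H:6]2[CH2:1][CH:2]=[C:5](Cl)[CH2:4][O:7]2)c(F)c1F` when its pentafluorophenyl group gives way to a 3-furyl group, as in `Cl[C:5]([CH:2]=[CH2:1])=[CH2:4].c1cc(C[CH:6]=[O:7])co1>>Cl[C:5]1=[CH:2][CH2:1][C@H:6](Cc2ccoc2)[O:7][CH2:4]1`?

The answer starts from the drawn structures. The diene `[CH2:1]=[CH:2][C:5](=[CH2:4])Cl` has its two ends at C1 and C4, and its chlorine stands on C5, which is bonded to C2 and C4. The aldehyde `[O:7]=[CH:6]Cc1c(F)c(F)c(F)c(F)c1F` has its carbonyl at C6 and O7. C6 carries a methylene group, and the pentafluorophenyl ring stands on that methylene. The partner `[O:7]=[CH:6]Cc1ccoc1` has the 3-furyl ring in the same place. The changed group therefore sits on no reacting atom, with one saturated carbon between the ring and C6. C1-C6 and C4-O7 form and close a ring of six atoms. C2-C5 rises to a double bond, and C1-C2, C4-C5 and C6-O7 drop to single bonds.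

The forecaster reasoned that the carbonyl would be the electron-accepting partner. It expected the barrier to fall as the carbonyl became more electrophilic. The pentafluorophenyl ring should lower the carbonyl acceptor orbital through the saturated carbon. The furan ring should be mildly electron-donating and should slightly disfavour the acceptor role. The large fluorinated ring should also make attractive contact with the chlorinated diene, and the small furan should offer less of it. The forecaster expected the pentafluorophenyl member to have the lower barrier, and it guessed a figure for the gap.

Here the level is ωB97M-V/def2-TZVP//B3LYP-D3(BJ)/def2-SVP in the gas phase, energies are told in electronic energy and a barrier is measured from the separated molecules, save where something else is named. On the order of the two barriers, the blind forecast that the pentafluorophenyl member would have the lower barrier holds: the barrier in electronic energy above the separated molecules at ωB97M-V/def2-TZVP//B3LYP-D3(BJ)/def2-SVP in the gas phase for the pentafluorophenyl member, 24.3 kcal/mol, is lower than that for the 3-furyl member, 25.8 kcal/mol. The blind forecast of 1.5 kcal/mol for the gap by which the pentafluorophenyl member would lie below the other, both barriers taken in electronic energy above the separated molecules at ωB97M-V/def2-TZVP//B3LYP-D3(BJ)/def2-SVP in the gas phase, came out exactly right, which counts as a hit. The calculation has it that the barrier in electronic energy above the separated molecules at ωB97M-V/def2-TZVP//B3LYP-D3(BJ)/def2-SVP in the gas phase of the pentafluorophenyl member lies 1.5 kcal/mol below that of the 3-furyl member.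

Next come the two transition states, each with its ring of six reacting atoms and each endo. The bonds to ask about are C1-C6, which ends on the carbon carrying the methylene arm, and then C4-O7. The bond orders are of Wiberg's kind, in the IAO basis, at B3LYP-D3(BJ)/def2-SVP. Bond by bond, the two members are about the same in the C1-C6 distance, the C4-O7 distance, the share of its change in bond order that C1-C6 has made and the share of its change in bond order that C4-O7 has made, all at the transition state. As for the place of the saddle point on the path, the transition state is central in both members.

At the end of the step, the reaction energy in electronic energy between the separate, relaxed molecules of the two sides at ωB97M-V/def2-TZVP//B3LYP-D3(BJ)/def2-SVP in the gas phase for the 3-furyl member, -29.2 kcal/mol, and that for the pentafluorophenyl member, -29.6 kcal/mol, are about the same. A second pair of barriers comes from the method of the geometry: the barrier in electronic energy above the separated molecules at B3LYP-D3(BJ)/def2-SVP in the gas phase for the pentafluorophenyl member, 16.7 kcal/mol, is lower than that for the 3-furyl member, 19.5 kcal/mol.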